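Two bonds have to break in `c1coc([C:1]2=[CH:9][CH2:2][N:3]=[N:5][CH2:4]2)c1>>c1coc([C:1]([CH:9]=[CH2:2])=[CH2:4])c1.[N:5]#[N:3]`: C4-N5 and C2-N3, the two carbon-nitrogen bonds of the ring. As drawn, from left to right, this step is a retro-Diels-Alder loss of dinitrogen from a 3,6-dihydropyridazine to a diene. The other changes lie between atoms already bonded to one another as drawn: C4 and C1, C9 and C2, N3 and N5, C1 and C9. The reactant is a six-membered ring of four carbon atoms and two nitrogen atoms, closed in the order C1, C9, C2, N3, N5, C4 and back to C1. It carries two double bonds as drawn, C1-C9 between carbons and N3-N5 between the nitrogens. C2 and C4 are methylene groups, each bonded to one nitrogen of that pair. C9 bears one hydrogen, and the nitrogens bear none. C1 is the one substituted ring atom: it bears a furan ring, joined through the furan carbon next to the oxygen. The carbon chain C4, C1, C9, C2 runs unbroken through the ring, with the furan ring on an inner atom of that chain and C2 and C4 at its two ends. With C4-N5 and C2-N3 broken, the ring is open. C4-C1 rises to a double bond, C9-C2 rises to a double bond and C1-C9 drops to a single bond, which gives an open-chain diene with C4 and C2 as its terminal methylene groups and the furan ring on C1. N3-N5 rises to a triple bond, and the two nitrogens leave as dinitrogen, the second product. On geometries from B3LYP-D3(BJ)/def2-SVP throughout: electronic energies in the gas phase, with barriers from the reactant at its lowest located minimum. 10.5 kcal/mol at B3LYP-D3(BJ)/def2-SVP, 13.5 kcal/mol at ωB97M-V/def2-TZVP: this step's barrier moves by +3.0 kcal/mol between the two. Eight of ten of the 326 steps of its class computed alike show a move between +2.5 kcal/mol and +4.4 kcal/mol, with a median of +3.3 kcal/mol: this step lies inside that span. The barrier at B3LYP-D3(BJ)/def2-SVP with the class's median added came within 1.1 kcal/mol of the barrier at ωB97M-V/def2-TZVP in eight of ten or more of these steps: allow for as much on a next step of the class. This step's own sum, 13.8 kcal/mol, misses its barrier at ωB97M-V/def2-TZVP by 0.3 kcal/mol: within the allowance.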